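Student: In this step, where does the hydroxymethyl carbon go, and how high is the barrier?

Tutor: Let us start with the drawing, `CO[C:6](C)([NH2:4])[CH2:1]O.[NH:8]=[CH2:7]>>[H]/[N:4]=[C:6](\C)OC.O[CH2:1][CH2:7][NH2:8]`. C6 carries four groups: a methoxy group, a methyl group, the amino nitrogen N4 and the hydroxymethyl carbon C1. N4 bears the hydrogen H4. In the partner, the methylene end C7 is doubly bonded to N8. On the right of the arrow, C1 sits on C7, the former H4 sits on N8, and N4 is doubly bonded to C6. So C1-C7 forms and N8-H4 forms, while C1-C6 breaks and H4-N4 breaks. C6-N4 rises to a double bond, and C7-N8 drops to a single bond. The atoms C1, C6, N4, H4, N8 and C7 make up the ring of six atoms at the transition state.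

Before any calculation, a forecaster looked at these structures. The forecaster expected a single transition state with no hidden intermediate. The forecaster reasoned that breaking a carbon-carbon single bond at a saturated carbon would be costly. The forecaster judged that the hydroxyl group would give the migrating C1 little ability to stabilize carbanion-like character. The forecaster expected these costs to weigh on the barrier. The forecaster argued that the methoxy and amino groups on C6 would loosen C1-C6 early, with the new C1-C7 bond only beginning to form. The forecaster concluded that H4 would already be largely transferred to N8 and that the transition state would be late.

Now to the calculation. The level is B3LYP-D3(BJ)/def2-SVP in the gas phase and the energies are given in electronic energy, unless something else is named; a barrier is counted from the complex of the two partners. By bond order is meant the Wiberg bond order in the IAO basis, by charge the IAO charge.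

Take the overall shape of the path: the blind forecast that the path would run in one stage holds: the path runs in one stage. Where does the transition state lie? The transition state comes at 48% of the stretch of the path in which the bonds change. Watch C1 and H4 at that spot: 48% into the stretch of the path in which the bonds change, the electronic energy at B3LYP-D3(BJ)/def2-SVP in the gas phase stands at 63.9 kcal/mol above the complex of the two partners; C1-C7 is 2.35 Å long (bond order 0.32), N8-H4 is 1.63 Å long (0.19), C1-C6 is 2.48 Å long (0.29), H4-N4 is 1.08 Å long (0.71). The blind forecast that H4 would already be largely transferred to N8 does not hold: H4 is still bonded mainly to N4. The blind forecast that the transition state would be late does not hold: judged by how far the bond changes have come, the transition state is early.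

The climb comes out as a barrier of 63.9 kcal/mol in electronic energy above the complex of the two partners at B3LYP-D3(BJ)/def2-SVP in the gas phase. Beside it stands a barrier of 72.8 kcal/mol in electronic energy above the complex of the two partners at ωB97M-V/def2-TZVP//B3LYP-D3(BJ)/def2-SVP in the gas phase. The blind forecast of 45.0 kcal/mol for the barrier in electronic energy above the complex of the two partners at B3LYP-D3(BJ)/def2-SVP in the gas phase lies 18.9 kcal/mol under the calculated value.

Do the bonds change together or one after the other? Along the path C1-C6 changes before N8-H4, and along the path H4-N4 and N8-H4 change together. For the two bonds at C1, the blind forecast that C1-C6 would change before C1-C7 along the path holds: along the path C1-C7 lags behind C1-C6.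

Next, turn to C7 and N8: 97% into the stretch of the path in which the bonds change, the electronic energy at B3LYP-D3(BJ)/def2-SVP in the gas phase stands at 6.0 kcal/mol above the complex of the two partners; C1-C7 is 1.68 Å long (bond order 0.92), N8-H4 is 1.03 Å long (0.82), C1-C6 is 2.80 Å long (0.01), H4-N4 is 1.76 Å long (0.10). At 97% of that stretch the path is not yet at its end: the energy there lies 21.8 kcal/mol above the minimum at the product end of the path. The calculation puts the step at a -15.8 kcal/mol reaction energy in electronic energy between the minima at the two ends of the path at B3LYP-D3(BJ)/def2-SVP in the gas phase.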